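Problem. Take `C[CH:4]=[CH2:8].C=[C:1]=[N:7][CH2:6]O>>C=[C:1](/[N:7]=[CH:6]\O)[CH:4](C)[CH3:8]`. How high is the barrier, and how long are C8-H6, C4-C1 and C6-H6 at the transition state? The energies are electronic energies at B3LYP-D3/TZVP in the gas phase, each side as the set optimised it, each molecule on its own: the energies and the saddle point come from the RGD1 data set, which assigned the saddle point to this reaction with a trained classifier and reports no path followed from it at a DFT level. Ours are the bond orders (Wiberg, IAO basis) and the IAO charges, at B3LYP-D3(BJ)/def2-SVP on the set's geometries.

I read the structures. The reactants are the alkene `[CH2:8]=[CH:4]C` and the cumulated partner `C=[C:1]=[N:7][CH2:6]O`. The product is one molecule, `C=[C:1](/[N:7]=[CH:6]\O)[CH:4](C)[CH3:8]`. I compare atom by atom. C4-C1 forms. C8-H6 forms. C6-H6 breaks. So H6 changes its carbon, and a carbon-carbon bond is made beside it. I move to the bonds that only change order. C6-N7 rises to a double bond. C1-N7 drops to a single bond. C4-C8 drops to a single bond.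

What kind of transition state is this? I count the reacting atoms: C1, N7, C6, H6, C8, C4. They close a ring of six atoms at the saddle point.

How far has each of the three bonds come there? C8-H6, C4-C1 and C6-H6 are about equally far along at the transition state. As an average, the three forming and breaking bonds have made 40% of their change in bond order on average at the transition state. Where does that place the saddle point? The saddle point is central.

Which lengths go with that? The optimised saddle point has C8-H6 at 1.45 Å and C4-C1 at 2.18 Å and C6-H6 at 1.28 Å at the transition state.

Now the height. The calculation gives a barrier above the separate reactants that comes to 26.6 kcal/mol. And the reaction energy? Next comes a reaction energy that comes to -36.6 kcal/mol. For the way back there is a reverse barrier above the product that comes to 63.2 kcal/mol.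

Answer: a barrier of 26.6 kcal/mol above the separate reactants at B3LYP-D3/TZVP; C8-H6 at 1.45 Å and C4-C1 at 2.18 Å and C6-H6 at 1.28 Å at the transition state.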